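Which bonds change between the labelled atoms in the step `O=[C:5]=[C:1](c1ccoc1)/[CH:9]=[CH:3]\[CH:8]=[CH2:4]>>O=[C:5]1[CH2:4][CH:8]=[CH:3][CH:9]=[C:1]1c1ccoc1`, and what does the calculation give for its reaction energy?

On the left, C5 is the central carbon of a ketene group and carries the oxygen. C1, the other carbon of that group, carries a furan ring, joined through a ring carbon, and the open dienyl chain. C4, the terminal carbon of this chain, is a methylene end with two hydrogens. The step drawn here, read from left to right, is a six-electron ring closure of a dienylketene to a cyclohexa-2,4-dienone.

The reactant is an open-chain molecule. Along its chain, C1 is singly bonded to C9, C9 and C3 share a double bond drawn with C1 and C8 cis across it, C3 is singly bonded to C8, and C8 and C4 share the terminal double bond. The product is a six-membered ring ketone with two carbon-carbon double bonds in the ring. On the product side C5-C4 forms, and it is the one new bond between atoms. No atom has lost its link to a neighbour; what differs elsewhere is where the double bonds are drawn. C5-C1 drops to a single bond, C9-C3 drops to a single bond, and C8-C4 drops to a single bond. C1-C9 rises to a double bond, and C3-C8 rises to a double bond. C1, which bears the furan ring, is now a ring carbon next to the carbonyl carbon C5, and C4 is the ring methylene on the other side of C5.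

Throughout this class one molecule becomes another; geometries, harmonic frequencies and energies are all computed at B3LYP-D3(BJ)/def2-SVP in the gas phase; a reaction energy here is the product side's energy less the reactant side's, taken between the reactant and the product, each at its lowest located minimum; free energies are for ideal gases at 298.15 K, each species at 1 atm. In electronic energy the reaction energy is -32.4 kcal/mol, in free energy -28.8 kcal/mol: this step's correction comes to +3.6 kcal/mol. This correction is made of +1.0 kcal/mol in zero-point energy and thermal enthalpy and +2.6 kcal/mol in the entropy term. Taking every class together, over 14,077 computed steps in which one molecule becomes another, none larger than 26 non-hydrogen atoms, the correction has a median of 0.0 kcal/mol, and four in five lie between -1.7 kcal/mol and +2.8 kcal/mol; for any such step of a class not counted here the electronic reaction energy stands as the estimate; margin 2.8 kcal/mol. In this one class 127 steps are counted: median correction +3.4 kcal/mol, four fifths of them between +2.6 kcal/mol and +4.3 kcal/mol; this step lies inside that range. The reaction energy in free energy of a further step of this class is estimated by its electronic reaction energy plus 3.4 kcal/mol, the margin being 0.9 kcal/mol, that range's farthest reach from its median; a margin here is on the correction alone, not on the reaction energy's own accuracy. This step by the coarser rule: -32.4 kcal/mol unchanged, against -28.8 kcal/mol from the calculation, a gap of 3.6 kcal/mol, outside that rule's margin of 2.8 kcal/mol. By the class's rule the estimate is -32.4 kcal/mol plus 3.4 kcal/mol, or -29.0 kcal/mol: a gap of 0.2 kcal/mol to the computed -28.8 kcal/mol, inside that rule's margin of 0.9 kcal/mol; of the two the class's rule lands nearer.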